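`C=C[C:6](C(=O)OC)=[N+:2]=[N-:7].N#C[C:5](C#N)=[CH2:1]`

Let us write the bonds on the board. C6-C5 forms, and N7-C1 forms. Those are the two new bonds, and with them C6, N2, N7, C1 and C5 are joined into a ring. Here are the two molecules with their labels: `C=C[C:6](C(=O)OC)=[N+:2]=[N-:7]` and `N#C[C:5](C#N)=[CH2:1]`. In the diazo compound C6 carries a vinyl group, the methyl ester group and the diazo unit, with N2 bound to C6 and N7 at the open end. In the alkene C5 carries both cyano groups and C1 is the methylene end. The product is `C=C[C@@:6]1(C(=O)OC)[N:2]=[N:7][CH2:1][C:5]1(C#N)C#N`, a ring of five members as drawn.

We also note the old bonds. C5-C1 drops to a single bond. C6-N2 drops to a single bond as well. The two nitrogens stay joined, drawn as a double bond in the product.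

What do we want to know as we walk along? Where does the transition state lie on the path? How high is it? Do the two new bonds close together, or one after the other?

We need conventions for that. For the bonding, the bond orders are of Wiberg's kind, in the IAO basis and the charges are IAO charges. For the energies, unless something else is named, an energy here is an electronic energy at B3LYP-D3(BJ)/def2-SVP in the gas phase, and a barrier is counted from the complex of the two partners.

We start at the reactant end and look at the two gaps that have to close, the carbon-carbon gap and the nitrogen-carbon gap. In the calculation, at 2% of the stretch of the path in which the bonds change the electronic energy at B3LYP-D3(BJ)/def2-SVP in the gas phase is 4.6 kcal/mol above the complex of the two partners, with C6-C5 at 2.93 Å (bond order 0.04), N7-C1 at 2.42 Å (0.11).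

Next we ask where the top is. According to the computed path, the transition state lies at 40% of the stretch of the path in which the bonds change. We look at the same two contacts there, and we find that at 40% of the stretch of the path in which the bonds change the electronic energy at B3LYP-D3(BJ)/def2-SVP in the gas phase is 15.7 kcal/mol above the complex of the two partners, with C6-C5 at 2.63 Å (bond order 0.17), N7-C1 at 1.79 Å (0.60).

So how high is the climb? The path's own level yields a barrier of 15.7 kcal/mol in electronic energy above the complex of the two partners at B3LYP-D3(BJ)/def2-SVP in the gas phase. A single-point energy on the same geometry puts beside it a barrier of 19.4 kcal/mol in electronic energy above the complex of the two partners at ωB97M-V/def2-TZVP//B3LYP-D3(BJ)/def2-SVP in the gas phase.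

Now we pass the top and go toward the product end. The thing to watch is again the pair of new bonds, each with its length and its bond order. On the product side, at 76% of the stretch of the path in which the bonds change the electronic energy at B3LYP-D3(BJ)/def2-SVP in the gas phase is 9.5 kcal/mol above the complex of the two partners, with C6-C5 at 2.13 Å (bond order 0.49), N7-C1 at 1.51 Å (0.94).

That leaves the question of sequence. We can ask it bond by bond: where on the path does each new bond reach its midpoint? For the nitrogen-carbon bond, N7-C1 is half changed at 36% of the stretch of the path in which the bonds change. For the carbon-carbon bond, C6-C5 is half changed at 72% of that stretch. Does the path have a resting place between these two events? The computed profile says that the path has a single stage. As for the sequence itself, along the path C6-C5 lags behind N7-C1.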